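`C[N-:4][N+:7]#[C:5]c1ccc(F)cc1.C[C:6]#[C:2]C=O`

Two bonds have to be made, C5-C2 and N4-C6, in this reaction: `C[N-:4][N+:7]#[C:5]c1ccc(F)cc1.C[C:6]#[C:2]C=O>>C[n:4]1[n:7][c:5](-c2ccc(F)cc2)[c:2](C=O)[c:6]1C`. As drawn, from left to right, this step is a 1,3-dipolar cycloaddition of a nitrile imine to an alkyne.

Every pair of atoms bonded on the left stays bonded on the right, and no bond has to break outright. One reactant is a chain of three atoms, N4, N7 and C5, with N7 in the middle, bonded to both. N4 carries a methyl group and a formal negative charge, N7 a formal positive charge, and C5 the fluorophenyl ring. C5-N7 is drawn as a triple bond. The other reactant is an alkyne: C6 carries a methyl group, C2 the formyl group, and C2-C6 is drawn as a triple bond as well. C5 pairs with C2 and N4 with C6, so the two ends of the chain are joined to the two ends of the alkyne, and a ring closes. On the right the atoms N4, N7, C5, C2 and C6 make up a ring of five, with the two methyl groups, the formyl group and the fluorophenyl ring as its substituents.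

The path itself comes next, and its numbers need a common footing. Throughout, unless the sentence names something else, read every energy as electronic energy at B3LYP-D3(BJ)/def2-SVP in the gas phase and every barrier as measured from the complex of the two partners. Likewise, the charges are IAO charges and the bond orders are of Wiberg's kind, in the IAO basis.

The atoms to watch along the path are C5 with C2 and N4 with C6, the two pairs that end up bonded. In the calculation, at 2% of the stretch of the path in which the bonds change, the electronic energy at B3LYP-D3(BJ)/def2-SVP in the gas phase is 5.8 kcal/mol above the complex of the two partners, with C5-C2 at 2.73 Å (bond order 0.05), N4-C6 at 2.49 Å (0.11).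

Along this stretch stands the saddle point of the step. Where does the transition state lie? The transition state lies at 24% of the stretch of the path in which the bonds change.

How high does it stand? The calculation gives a barrier that comes to 8.6 kcal/mol in electronic energy above the complex of the two partners at B3LYP-D3(BJ)/def2-SVP in the gas phase. Right beside it stands a barrier that comes to 9.7 kcal/mol in electronic energy above the complex of the two partners at ωB97M-V/def2-TZVP//B3LYP-D3(BJ)/def2-SVP in the gas phase.

How far have the two forming bonds come at that point? At the transition state the two forming bonds stand, on average, at 16% of their change in bond order; under 40% counts as early and over 60% as late, so it is early; the per cent of the stretch measures something else, the place on the way. As for the course of the path, the path runs in one stage.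

The same pairs, C5 with C2 and N4 with C6, are the ones to look at once again. In the computed path, at 50% of the stretch of the path in which the bonds change, the electronic energy at B3LYP-D3(BJ)/def2-SVP in the gas phase is 2.7 kcal/mol below the complex of the two partners, with C5-C2 at 2.20 Å (bond order 0.48), N4-C6 at 1.85 Å (0.65).

The point at 50% of that stretch is not the path's end: its energy stands 104.3 kcal/mol above the minimum at the product end of the path. For the step as drawn, the calculation finds a reaction energy of -107.0 kcal/mol in electronic energy between the minima at the two ends of the path at B3LYP-D3(BJ)/def2-SVP in the gas phase.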